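A: Drawn, the step is `COc1cc(N2C(=O)NCCC[C@H]2C)c2c(ccc[n:1]2)c1.C=C[CH2:9][Br:3]>>C=C[CH2:9][n+:1]1cccc2cc(OC)cc(N3C(=O)NCCC[C@H]3C)c21.[Br-:3]`. In the substrate, N1 is a ring nitrogen with two ring carbons as neighbours. One of them is a fusion carbon, and the carbon next to that fusion carbon bears a nitrogen of the cyclic urea. That cyclic urea is a seven-membered ring, with a methyl group on the ring carbon beside the attached nitrogen. The methoxy group stands on the carbocyclic ring.

B: And the partner?

A: In the allyl bromide, C9 is a methylene carbon bearing Br3 and a vinyl group. N1-C9 forms and C9-Br3 breaks. In the product N1 carries a positive formal charge, and Br3 appears as the bromide anion.

A: As drawn, the step is a substitution of halide by the ring nitrogen of a pyridine-type heteroarene.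

B: How high is the barrier, and does it have one value or several?

A: Here is the measure is electronic energy in the gas phase, the zero the separated molecules, where nothing else is named. Geometries and energies were computed with OrbMol v2, a neural network potential. The step has a barrier of 24.7 kcal/mol in electronic energy above the separated molecules. Only one starting conformer was followed.

B: What does free energy do to that figure, and how are the soft vibrations treated?

A: With low modes after Grimme, each vibration's entropy lies between that of a harmonic oscillator and that of a free rotor, the softer vibration coming closer to the rotor, while zero-point energy and enthalpy stay harmonic. The step then has a barrier of 39.2 kcal/mol in free energy (298 K, 1 atm, low modes after Grimme) above the separated molecules. The barrier, counted from the separated molecules, rises by 14.5 kcal/mol when free energy takes the place of electronic energy. Most of that rise is the price of joining two freely moving molecules into one.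

B: Two partners can also be counted from the minimum they form with each other. How high is the saddle point from there?

A: The calculation places it at a barrier of 32.5 kcal/mol in electronic energy above the complex of the two partners. Counted from the complex of the two partners the barrier in electronic energy is 7.8 kcal/mol higher than counted from the separated molecules. In free energy, the step has a barrier of 33.1 kcal/mol in free energy above the complex of the two partners. The potential learned to reproduce ωB97M-V/def2-TZVPD energies and forces.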